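`COC[CH2:5][OH:8].CC[N:3]=[C:6](C)C`

I start with what is drawn. C5 bears the hydroxyl oxygen O8, the hydrogen H5 and a methoxymethyl group. A methoxy oxygen is joined to the carbon next to C5. O8 bears H8. In the other molecule, N3 carries an ethyl group and is double-bonded to C6. C6 carries two methyl groups. Neither N3 nor C6 has a hydrogen as drawn. Here is the step: `COC[CH2:5][OH:8].CC[N:3]=[C:6](C)C>>COC[CH:5]=[O:8].CC[NH:3][CH:6](C)C`. As drawn, from left to right, this step is an uncatalysed transfer of two hydrogens from an alcohol to an imine.

I count the changes. H5 leaves C5 and goes to C6. H8 leaves O8 and goes to N3. So two bonds form, H5-C6 and H8-N3, and two break, H5-C5 and O8-H8. C5-O8 rises to a double bond. C6-N3 drops to a single bond. That gives me four forming and breaking bonds to watch. I commit to that list.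

Now for what one would expect from these structures alone. The forecaster reasoned that N3 would be a decent base. It reasoned that H8 would be the most mobile atom of the alcohol. It expected H8-N3 to change before H5-C5. The forecaster pictured H5 moving as a hydride behind H8 within one concerted event, and it expected two stages from that. The forecaster argued that a hydride crossing between two carbons would have little charge stabilisation. It guessed the height of the barrier from that thought. The forecaster assumed a step close to thermoneutral, so the transition state should lie central.

Time to go to the calculation. Energies are given in electronic energy at B3LYP-D3(BJ)/def2-SVP in the gas phase and a barrier is counted from the complex of the two partners, unless something else is named. Bond orders are Wiberg bond orders in the IAO basis.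

Where do H8 and H5 stand near the start of the stretch? At 5% of the stretch of the path in which the bonds change, the electronic energy at B3LYP-D3(BJ)/def2-SVP in the gas phase is 9.8 kcal/mol above the complex of the two partners, with H5-C6 at 1.95 Å (bond order 0.04), H8-N3 at 1.59 Å (0.17), H5-C5 at 1.10 Å (0.90), O8-H8 at 1.00 Å (0.70).

I take the sequence next. Do the bonds change together or one after the other? The blind forecast that H8-N3 would change before H5-C5 along the path holds: along the path H5-C5 lags behind H8-N3. Along the path O8-H8 changes before H5-C5. For H8-N3 and H5-C5 I want the positions on the stretch. H8-N3 is half changed at 32% of the stretch of the path in which the bonds change, and H5-C5 is half changed at 49% of that stretch. On the shape of the path, the blind forecast that the path would run in two stages does not hold: the path runs in one stage.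

On to the top of the climb. Where does the transition state lie? The transition state lies at 42% of the stretch of the path in which the bonds change. The blind forecast that the transition state would be central holds: the four forming and breaking bonds have made 53% of their change in bond order at the transition state, on average: by that measure (under 40% early, over 60% late) it is central; where it lies on the way, in per cent of the stretch, is another measure. At the saddle I compare the bond on N3 with the bond on C5. At the transition state, H5-C5 is less advanced than H8-N3.

How high does this saddle stand? The calculation gives a barrier of 34.3 kcal/mol in electronic energy above the complex of the two partners at ωB97M-V/def2-TZVP//B3LYP-D3(BJ)/def2-SVP in the gas phase. Beside it stands a barrier of 28.1 kcal/mol in electronic energy above the complex of the two partners at B3LYP-D3(BJ)/def2-SVP in the gas phase. The blind forecast of 34.0 kcal/mol for the barrier in electronic energy above the complex of the two partners at B3LYP-D3(BJ)/def2-SVP in the gas phase came out 5.9 kcal/mol too high.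

Where do H5 and H8 stand further on? At 51% of the stretch of the path in which the bonds change, the electronic energy at B3LYP-D3(BJ)/def2-SVP in the gas phase is 26.6 kcal/mol above the complex of the two partners, with H5-C6 at 1.40 Å (bond order 0.45), H8-N3 at 1.05 Å (0.76), H5-C5 at 1.37 Å (0.44), O8-H8 at 1.60 Å (0.14). The path goes on beyond the point at 51% of that stretch: the energy there is still 23.2 kcal/mol above the minimum at the product end of the path. For the whole step I note a reaction energy of 3.4 kcal/mol in electronic energy between the minima at the two ends of the path at B3LYP-D3(BJ)/def2-SVP in the gas phase.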